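`C[SiH:9](C)[CH2:3][CH:6]=[O:1]>>C[SiH:9](C)[O:1][CH:6]=[CH2:3]`

`C[SiH:9](C)[CH2:3][C:6](c1ccc(C#N)cc1)=[O:1]>>C[SiH:9](C)[O:1][C:6](c1ccc(C#N)cc1)=[CH2:3]`

The pair shown is made of two reactions of a single class: each time, from left to right as drawn, a 1,3-shift of a silyl group from carbon to oxygen.

Same in both reactions: the four atoms at work, Si9, C3, C6 and O1, and the same bond changes among them. On the left-hand side of the hydrogen member stands an aldehyde: O1 is double-bonded to C6, C6 is joined to the methylene carbon C3, and C3 carries a dimethylsilyl group through Si9. On the left-hand side of the 4-cyanophenyl member stands an aryl ketone with that same silyl-bearing chain. On the right-hand side of each stands a silyl enol ether: Si9 is bonded to O1, O1 to C6, and C3 is the terminal methylene carbon of an alkene. The right-hand side has one new bond, Si9-O1. Gone is Si9-C3. C3-C6 rises to a double bond, and C6-O1 drops to a single bond. One group differs between the members, and it stands on C6. In the hydrogen member, C6 bears a hydrogen on both sides of the reaction. In the 4-cyanophenyl member, C6 bears the 4-cyanophenyl group on both sides: the ring is bonded directly to an atom whose bonds change. The cyano group lies further off, at the ring position para to C6.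

Right-hand side less left-hand side, taken between the reactant and the product, each at its lowest located minimum: that is either member's reaction energy; only the level changes; the reaction energies stay electronic and in the gas phase; the structures of reactants and products were optimised once, at B3LYP-D3(BJ)/def2-SVP, and both levels use them; which member has the lower, that is the more negative, reaction energy is said only for differences above 1.0 kcal/mol.

The hydrogen member's reaction energy at B3LYP-D3(BJ)/def2-SVP amounts to -9.5 kcal/mol, the 4-cyanophenyl member's to -7.7 kcal/mol: a difference of 1.8 kcal/mol, and the hydrogen member lies lower.

For the reaction energy at B3LYP-D3(BJ)/def2-TZVP the calculation returns -11.7 kcal/mol for the hydrogen member and -10.1 kcal/mol for the 4-cyanophenyl member; the hydrogen member's reaction energy is the lower of the two, by 1.6 kcal/mol.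

The difference, the 4-cyanophenyl member's reaction energy less the hydrogen member's, is itself a reaction energy: that of a formal exchange, the 4-cyanophenyl member's reaction run forwards and the hydrogen member's run backwards.

Putting B3LYP-D3(BJ)/def2-TZVP in place of B3LYP-D3(BJ)/def2-SVP shifts the hydrogen member's reaction energy by -2.2 kcal/mol and the 4-cyanophenyl member's by -2.4 kcal/mol; the difference reads +1.8 kcal/mol at B3LYP-D3(BJ)/def2-SVP and +1.6 kcal/mol at B3LYP-D3(BJ)/def2-TZVP and so changes by 0.2 kcal/mol.

For 196 counted pairs from 185 reactions of the class, one reaction energy shifts by 2.4 kcal/mol and a pair's difference by 0.5 kcal/mol (median sizes); in eight pairs out of ten the difference changes by 0.8 kcal/mol at most; 145 pairs can be ranked at B3LYP-D3(BJ)/def2-SVP, and at B3LYP-D3(BJ)/def2-TZVP the ranking is unchanged in 132, reversed in none and lost, as too close, in 13; this pair was itself counted for the class.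

For one more pair from the class, carry the difference at B3LYP-D3(BJ)/def2-SVP over unchanged; eight times out of ten the difference at B3LYP-D3(BJ)/def2-TZVP lies within 0.8 kcal/mol of that; in 132 of the 145 ranked pairs the lower member stays the same; for a single reaction energy the median shift is 2.4 kcal/mol: at least twice a difference's 0.5 kcal/mol; agreement between the two settings is counted; the accuracy of either level is a separate matter.

Held against that rule, this pair's difference changes by 0.2 kcal/mol, within the rule's 0.8 kcal/mol; at B3LYP-D3(BJ)/def2-SVP as at B3LYP-D3(BJ)/def2-TZVP, the lower reaction energy belongs to the hydrogen member.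

How often such an estimate holds was counted on some computed cases of the class; for further cases it may hold less often.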